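Start by reading the groups off the drawing: `C[C:2]#[N+:7][O-:6].CCS(=O)(=O)[C:5]#[N:1]>>CCS(=O)(=O)[c:5]1[o:6][n:7][c:2](C)[n:1]1`. The step drawn here, read from left to right, is a 1,3-dipolar cycloaddition of a nitrile oxide to a cyano group. What sits at the reacting atoms? In your first molecule, a methyl group is bonded to C2, and C2 is triple-bonded to N7. N7 carries a formal positive charge and holds O6, which carries a formal negative charge. In your second molecule, C5 is triple-bonded to N1, and C5 is also bonded directly to the sulfur of an ethylsulfonyl group, a sulfur bearing two oxygens and an ethyl group. Which new bonds do you have to draw? C2-N1 forms, joining the carbon with the methyl group to the cyano nitrogen. O6-C5 forms, joining the negatively charged oxygen to the carbon on sulfur. And the two triple bonds? C2-N7 and N1-C5 are each drawn triple on the left and as ring bonds on the right. The product has no formal charges, and its ring of five atoms runs C5, O6, N7, C2, N1. The level is B3LYP-D3(BJ)/def2-SVP throughout, and the kind of energy is electronic; the structures are the gas-phase ones throughout, and a solvent model is laid on them in single-point calculations; barriers are heights above the separated molecules. This step's barrier is 4.1 kcal/mol in the gas phase and 7.8 kcal/mol in a conductor-like polarizable continuum model of acetonitrile; the shift with the change of medium is +3.7 kcal/mol. Taking the 66 counted steps of the class together, a median shift of +3.7 kcal/mol is found, and a span of +2.7 kcal/mol to +5.1 kcal/mol for eight of ten; this step, itself counted, lies within that span. With a further step of the class in view, the barrier in the gas phase plus 3.7 kcal/mol serves as the estimate of the one in the conductor-like model of acetonitrile; the margin on that is 1.4 kcal/mol, the span's greatest distance from the median; such a margin leaves the continuum model's own error aside. Put to this step, the rule gives 4.1 kcal/mol plus 3.7 kcal/mol, or 7.8 kcal/mol: to the tenth the barrier computed in the conductor-like model of acetonitrile; had nothing been added, 3.7 kcal/mol would lie between the two.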